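`c1cc[n:4]cc1.C1CC[CH:8]([Cl:1])CC1`

The bonds to be made and broken are these: N4-C8 forms and C8-Cl1 breaks, in `c1cc[n:4]cc1.C1CC[CH:8]([Cl:1])CC1>>c1cc[n+:4]([CH:8]2CCCCC2)cc1.[Cl-:1]`. Both reactants, `c1cc[n:4]cc1` and `[Cl:1][CH:8]1CCCCC1`, hold a six-membered ring. In the drawing, N4 is a ring atom of the first reactant and carries no group outside the ring, while C8 is a ring carbon of the second and carries Cl1 and one hydrogen. Two neutral molecules go in; a cation, `c1cc[n+:4]([CH:8]2CCCCC2)cc1`, and an anion, `[Cl-]`, come out, with the positive formal charge on N4.

The step drawn here, read from left to right, is a Menshutkin-type alkylation of an azine at nitrogen by an alkyl halide.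

What has to be paid to reach the saddle point of this step? And is that price one number, or does it change with the kind of energy quoted, with the treatment of the vibrations and with the standard state?

The first answer needs a convention. Barriers are counted from the separated molecules; unless something else is named they are given in electronic energy, in a conductor-like polarizable continuum model of acetonitrile, at ωB97M-V/def2-TZVP//B3LYP-D3(BJ)/ma-def2-SVP (with p functions on hydrogen); the geometries were optimised in that medium too. On that footing the calculation gives a barrier in electronic energy above the separated molecules at ωB97M-V/def2-TZVP//B3LYP-D3(BJ)/ma-def2-SVP (with p functions on hydrogen) in a conductor-like polarizable continuum model of acetonitrile that comes to 23.4 kcal/mol.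

What happens to the barrier once the nuclei keep their zero-point motion? With that term in place, the step has a barrier in electronic energy with zero-point energy above the separated molecules at ωB97M-V/def2-TZVP//B3LYP-D3(BJ)/ma-def2-SVP (with p functions on hydrogen) in a conductor-like polarizable continuum model of acetonitrile that comes to 23.1 kcal/mol.

And once the thermal terms of the enthalpy are brought in? The computed step then has a barrier in enthalpy above the separated molecules at ωB97M-V/def2-TZVP//B3LYP-D3(BJ)/ma-def2-SVP (with p functions on hydrogen) in a conductor-like polarizable continuum model of acetonitrile that comes to 23.6 kcal/mol.

The next quantity is the one that enters the rate constant of transition-state theory: the thermodynamic price of reaching the saddle point from the reactants. For this saddle point the step has a barrier in free energy (harmonic, 1 atm) above the separated molecules at ωB97M-V/def2-TZVP//B3LYP-D3(BJ)/ma-def2-SVP (with p functions on hydrogen) in a conductor-like polarizable continuum model of acetonitrile that comes to 33.2 kcal/mol.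

How does that value respond to the way the low modes are treated? Treated after Grimme, they give a barrier in free energy (low modes after Grimme, 1 atm) above the separated molecules at ωB97M-V/def2-TZVP//B3LYP-D3(BJ)/ma-def2-SVP (with p functions on hydrogen) in a conductor-like polarizable continuum model of acetonitrile that comes to 34.7 kcal/mol.

What remains is the standard state. The harmonic treatment, moved to the other standard state, gives a barrier in free energy (harmonic, 1 M) above the separated molecules at ωB97M-V/def2-TZVP//B3LYP-D3(BJ)/ma-def2-SVP (with p functions on hydrogen) in a conductor-like polarizable continuum model of acetonitrile that comes to 31.3 kcal/mol. The treatment after Grimme, moved the same way, gives a barrier in free energy (low modes after Grimme, 1 M) above the separated molecules at ωB97M-V/def2-TZVP//B3LYP-D3(BJ)/ma-def2-SVP (with p functions on hydrogen) in a conductor-like polarizable continuum model of acetonitrile that comes to 32.9 kcal/mol.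

Where does the path lead, once C8-Cl1 is lost and the new bond stands?

The step has a reaction energy of -16.8 kcal/mol in electronic energy between the minima at the two ends of the path at ωB97M-V/def2-TZVP//B3LYP-D3(BJ)/ma-def2-SVP (with p functions on hydrogen) in a conductor-like polarizable continuum model of acetonitrile.

The path also shows a reaction energy of -24.4 kcal/mol in electronic energy between the minima at the two ends of the path at B3LYP-D3(BJ)/ma-def2-SVP (with p functions on hydrogen) in a conductor-like polarizable continuum model of acetonitrile.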